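`C[C:10]#[N+:9][CH-:6]/[C:1](C)=[C:2](/c1ccc(Br)cc1)[CH3:3]`

H3-C10 has to be made and H3-C3 has to be broken, and the reaction as drawn is `C[C:10]#[N+:9][CH-:6]/[C:1](C)=[C:2](/c1ccc(Br)cc1)[CH3:3]>>C/[CH:10]=[N:9]/[CH:6]=[C:1](/C)[C:2](c1ccc(Br)cc1)=[CH2:3]`.

The step drawn here, read from left to right, is a [1,6] shift of hydrogen from a methyl group, cis to the dipole on the far carbon of the vinyl group, to the nitrile carbon of a C-vinyl nitrile ylide, giving a 2-azatriene.

The reactant is an open chain of six heavy atoms, running C3, C2, C1, C6, N9, C10, with a formal plus charge on N9 and a formal minus charge on C6. C10 is drawn triple-bonded to N9 and carries a methyl group. C6 carries one hydrogen and is singly bonded to N9 and to C1. C1 carries a methyl group of its own and is double-bonded to C2. C2 carries a phenyl ring with bromine in the para position, and it also carries C3, the methyl carbon that holds H3. H3 passes from C3 to C10. C3 starts with three hydrogens, H3 among them, and ends with two, as a methylene end. C10 ends as a carbon with one hydrogen and its methyl group, drawn double-bonded to N9. Along the carbon part of the chain, C3-C2 rises to a double bond, C2-C1 drops to a single bond, and C1-C6 rises to a double bond. The product carries no formal charges.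

The geometries are those optimised in the gas phase, and a solvent model enters by single-point energies on them; each barrier stands above the reactant at its lowest located minimum; barriers are told in electronic energy, at B3LYP-D3(BJ)/def2-SVP.

For this step a barrier of 11.3 kcal/mol in the gas phase stands beside one of 12.2 kcal/mol in a conductor-like polarizable continuum model of acetonitrile: a change of +0.9 kcal/mol.

Among the steps counted for the class, 166 in all, the median shift of the barrier is +1.2 kcal/mol; eight of ten lie between +0.8 kcal/mol and +1.5 kcal/mol; this step is one of the counted; it lies within that span.

When a further step of the class is taken up, the estimate of the barrier in the conductor-like model of acetonitrile is the value in the gas phase plus 1.2 kcal/mol; the margin on that is 0.4 kcal/mol, the span's greatest distance from the median; the margin tells how well the one medium's barrier can stand in for the other's, nothing on the continuum model's accuracy.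

Worked through for this step, 11.3 kcal/mol plus 1.2 kcal/mol equals 12.5 kcal/mol, beside 12.2 kcal/mol computed in the conductor-like model of acetonitrile, and that leaves 0.3 kcal/mol, inside the margin; with nothing added the gap would be 0.9 kcal/mol.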